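`[CH2:6]=[N+:2]=[N-:1].Fc1ccc([C:4]#[CH:5])cc1>>Fc1ccc([C:4]2=[CH:5][CH2:6][N:2]=[N:1]2)cc1`

`[CH2:6]=[N+:2]=[N-:1].COC[C:4]#[CH:5]>>COC[C:4]1=[CH:5][CH2:6][N:2]=[N:1]1`

Taken from left to right as drawn, each of the two reactions is a 1,3-dipolar cycloaddition of a diazo compound to an alkyne.

The two reactions differ in one group: the 4-fluorophenyl member has a 4-fluorophenyl group on C4, and the methoxymethyl member has a methoxymethyl group on C4. The left-hand side of each reaction holds two separate molecules. One is the diazo compound, identical in both members, a chain of C6, N2 and N1 with a positive formal charge on N2 and a negative one on N1. The other is an alkyne whose triple bond joins C4 and C5, with C5 at the terminal position. The right-hand side holds one molecule, with a ring of five atoms: C4, C5, C6, N2 and N1. Two bonds form, C6-C5 and N1-C4. C6-N2 drops to a single bond, and C5-C4 is a double bond on the right-hand side. Neither N2 nor N1 carries a formal charge there. No pair of atoms bonded on the left-hand side is unbonded on the right-hand side. On both sides the changed group sits directly on C4, an atom whose bonds change. In the 4-fluorophenyl member a carbon of the benzene ring is bonded to C4, with the fluorine para to that carbon. In the methoxymethyl member a methylene carbon is bonded to C4, and the oxygen and the methyl carbon stand beyond it.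

Neither the kind of energy nor the medium changes: each number is an electronic reaction energy in the gas phase; right-hand side less left-hand side, taken between the separate, relaxed molecules of the two sides: that is either member's reaction energy; structures are not part of the comparison: reactants and products are those optimised at B3LYP-D3(BJ)/def2-SVP for both levels; which member has the lower, that is the more negative, reaction energy is said only for differences above 1.0 kcal/mol.

At B3LYP-D3(BJ)/def2-SVP the 4-fluorophenyl member shows a reaction energy of -56.2 kcal/mol, the methoxymethyl member one of -56.9 kcal/mol: a difference of 0.7 kcal/mol, too close to call.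

The 4-fluorophenyl member has a reaction energy of -57.8 kcal/mol at ωB97M-V/def2-TZVP, the methoxymethyl member one of -58.9 kcal/mol; the two differ by 1.1 kcal/mol, with the methoxymethyl member the lower.

The difference, the methoxymethyl member's reaction energy less the 4-fluorophenyl member's, is itself a reaction energy: that of a formal exchange, the methoxymethyl member's reaction run forwards and the 4-fluorophenyl member's run backwards.

The step from B3LYP-D3(BJ)/def2-SVP to ωB97M-V/def2-TZVP changes the reaction energy of the 4-fluorophenyl member by -1.6 kcal/mol and that of the methoxymethyl member by -2.0 kcal/mol; the difference was -0.7 kcal/mol and becomes -1.1 kcal/mol: a change of 0.4 kcal/mol.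

From 491 reactions of this class 566 pairs were formed and counted: by size, reaction energies shift by 2.5 kcal/mol in the median and differences change by 0.5 kcal/mol; eight in ten differences change by no more than 1.4 kcal/mol; 448 pairs can be ranked at B3LYP-D3(BJ)/def2-SVP, and at ωB97M-V/def2-TZVP the ranking is unchanged in 405, reversed in 11 and lost, as too close, in 32; the pairs counted for the class include this pair.

Given a further pair from this class, the difference at B3LYP-D3(BJ)/def2-SVP serves as the estimate at ωB97M-V/def2-TZVP, to within 1.4 kcal/mol eight times out of ten; in 405 of the 448 ranked pairs the lower member stays the same; a difference changes by 0.5 kcal/mol in the median, a reaction energy on its own shifts by 2.5 kcal/mol: at least twice as much; the 1.4 kcal/mol reflects how the differences scatter, not how accurate either level is.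

In this pair the difference changes by 0.4 kcal/mol, within the rule's 1.4 kcal/mol; no ranking can be given at B3LYP-D3(BJ)/def2-SVP; at ωB97M-V/def2-TZVP the methoxymethyl member is the lower.

How often such an estimate holds was counted on some computed cases of the class; for further cases it may hold less often.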